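Notes for later. Start at the reactant end with the two partners as drawn, `COC(=O)c1nccnn1` and `C#CBr`. The first is a six-membered ring holding three nitrogen atoms and carrying an ester group; the second is an alkyne with a bromine on one end and a hydrogen on the other. With labels, the step is `COC(=O)[c:4]1nc[cH:5][n:7][n:8]1.Br[C:9]#[CH:6]>>COC(=O)[c:4]1nc[cH:5][c:9](Br)[cH:6]1.[N:7]#[N:8]`.

Go round the ring by label. C4 carries the ester group and is bonded to N8; N8 is bonded to N7; N7 is bonded to C5, which carries a hydrogen. C4 and C5 are three ring bonds apart in either direction. On the alkyne, C9 carries the bromine and C6 the hydrogen. Comparing the two sides, two bonds form, C4-C6 and C5-C9, and two break, C4-N8 and N7-C5. N7 and N8 leave as dinitrogen. In the other product, `COC(=O)[c:4]1[cH:6][c:9](Br)[cH:5]cn1`, the bromine stays on C9 and the ester group stays on C4.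

As drawn, from left to right, this step is a Diels-Alder reaction of a triazine or pyridazine with an alkyne in which dinitrogen leaves in the same kinetic step. From the saddle point the path followed at this level leads down to the aromatic ring and dinitrogen and passes the bicyclic adduct's geometry without stopping at a minimum.

Open for now: the place of the transition state, its height, and the way the four bonds move against one another. The setting, unless another is named: electronic energy, B3LYP-D3(BJ)/def2-SVP, the gas phase; a barrier is measured from the complex of the two partners. By bond order is meant the Wiberg bond order in the IAO basis, by charge the IAO charge.

Where does the transition state lie on the way? 17% of the stretch of the path in which the bonds change lies before the transition state. Watch C4 and C5 in the calculation: once 17% of the stretch of the path in which the bonds change lies behind, the electronic energy at B3LYP-D3(BJ)/def2-SVP in the gas phase has come to 25.0 kcal/mol above the complex of the two partners; C4-C6 measures 2.18 Å (bond order 0.33), C5-C9 measures 2.19 Å (0.33), C4-N8 measures 1.39 Å (1.21), N7-C5 measures 1.38 Å (1.27). The calculation puts the climb to the saddle point at a 25.0 kcal/mol barrier above the complex of the two partners, in electronic energy at B3LYP-D3(BJ)/def2-SVP in the gas phase. Beside it the computed value is a 27.0 kcal/mol barrier above the complex of the two partners, in electronic energy at ωB97M-V/def2-TZVP//B3LYP-D3(BJ)/def2-SVP in the gas phase.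

How far have the bond changes come there? Judged by how far the bond changes have come at the transition state, 19% on average (under 40% early, over 60% late), the transition state is early; the per cent of the stretch says where it lies on the way, which is another measure. Do the two new bonds change together or one after the other? Along the path C5-C9 and C4-C6 change together. How do C4-N8 and N7-C5 stand against each other at the transition state? C4-N8 and N7-C5 are about equally far along at the transition state. And how do the bonds that break stand against the new ones along the path? Along the path C4-N8 lags behind C4-C6, and along the path C5-C9 changes before N7-C5. The path runs in two stages through a single transition state, with no minimum between them.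

Back to C4 and C5: once 49% of the stretch of the path in which the bonds change lies behind, the electronic energy at B3LYP-D3(BJ)/def2-SVP in the gas phase has come to 22.7 kcal/mol below the complex of the two partners; C4-C6 measures 1.59 Å (bond order 0.95), C5-C9 measures 1.54 Å (0.99), C4-N8 measures 1.56 Å (0.86), N7-C5 measures 1.53 Å (0.90). At 49% of that stretch the path is not yet at its end: the energy there lies 84.5 kcal/mol above the minimum at the product end of the path. The computed step has a reaction energy between the minima at the two ends of the path, in electronic energy at B3LYP-D3(BJ)/def2-SVP in the gas phase that comes to -107.2 kcal/mol.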